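`CC(N(C)C)[C:8](C)(O)[CH2:6][NH2:7]`

Take the atoms C8, C6, N7 and H6: which bonds among them have to be made and broken? Read the answer from the reaction as drawn: `CC(N(C)C)[C:8](C)(O)[CH2:6][NH2:7]>>[NH2+:7]=[CH-:6].CC(N(C)C)[CH:8](C)O`.

What changes in this step is this: a carbon-hydrogen bond forms, a carbon-carbon bond breaks, a carbon-hydrogen bond breaks and a carbon-nitrogen single bond becomes a double bond; the class of this step holds steps that start from one molecule, taken from two public data sets and computed anew, that share one pattern of such changes with it. For the class it counts which bonds change and which of them share an atom, nothing else in the molecule; no member has more than 10 non-hydrogen atoms.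

Now the molecule you start from. What is it? It is an open-chain amino alcohol with two nitrogens. C8 carries four groups and no hydrogen: a hydroxyl group, a methyl group, C6, and a carbon that bears a methyl group and a dimethylamino group. C6 is a methylene carbon: beyond its bond to C8 it bears H6, a second hydrogen and N7. N7 is a primary amino group with two hydrogens of its own.

Where does H6 go? It passes from C6 to C8, the two carbons of the bond that is lost: C6-H6 breaks, C8-H6 forms and C8-C6 breaks. That last break takes the one molecule apart into two. C6-N7 rises to a double bond.

What do you have in the end? One product holds C6 and N7 alone, joined by the new double bond: C6 bears one hydrogen and a formal negative charge, while N7 bears two hydrogens and a formal positive charge. The other product is a secondary alcohol, with the former H6 on C8 where C6 stood. At the saddle point, C8, C6 and H6 make up a ring of three atoms, and N7 lies outside that ring.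

In this class one molecule passes through the saddle point; level, geometries and harmonic frequencies: B3LYP-D3(BJ)/def2-SVP; an ideal gas, 298.15 K, 1 atm; barriers count from the minimum at the reactant end of the path. A free energy of activation holds more than the electronic barrier: the changes in zero-point energy and thermal enthalpy, and the entropy change times minus the temperature. This step has an electronic barrier of 75.6 kcal/mol; in free energy it stands at 69.7 kcal/mol: a correction of -5.9 kcal/mol. A lone molecule gives up neither its translation nor much of its rotation on the way up, so the entropy term stays small: -1.9 kcal/mol. 89 steps of the class are counted: their median correction is -5.5 kcal/mol, and four of five run from -6.4 kcal/mol to -4.3 kcal/mol; this step's correction lies inside that range. For a further step of the class: its electronic barrier less 5.5 kcal/mol, margin 1.2 kcal/mol: enough in at least four of five counted steps. What the median correction gives here, 70.1 kcal/mol, misses the computed 69.7 kcal/mol by 0.4 kcal/mol: inside the margin. B3LYP-D3(BJ)/def2-SVP puts this step's electronic barrier too low: on the same geometries ωB97M-V/def2-TZVP gives 83.6 kcal/mol.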